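`Clc1cccc([C:1](=[O:9])[SiH3:4])c1`

A silyl group and an aryl ring sit on the carbonyl carbon C1 in the reaction `Clc1cccc([C:1](=[O:9])[SiH3:4])c1>>Clc1cccc([C:1][O:9][SiH3:4])c1`. As drawn, from left to right, this step is a 1,2-shift of silicon from carbon to oxygen in an acylsilane. The reactant, `[O:9]=[C:1]([SiH3:4])c1cccc(Cl)c1`, has three neighbours on C1: the doubly bonded oxygen O9, the silicon atom Si4 and one carbon of the aromatic ring. Si4 carries three hydrogens besides its bond to C1, and O9 is bonded to C1 alone. The aromatic ring is a six-membered benzene ring with two substituents, the acyl carbon and a chlorine atom. These two stand meta to each other, with one unsubstituted ring carbon between their points of attachment. The chlorine is bonded to no reacting atom, and it stands two ring bonds away from the ring carbon that bears C1. Three bonds change between the drawn structures. The Si4-C1 bond breaks. A new Si4-O9 bond forms. The C1-O9 bond drops to a single bond. C1 and O9 remain bonded to each other, the bond from C1 to the ring remains as drawn, and no hydrogen changes its place. In the product, `[SiH3:4][O:9][C:1]c1cccc(Cl)c1`, O9 now bears C1 and Si4, Si4 bears O9 and its three hydrogens, and C1 is a divalent carbon that bears O9 and the ring carbon. No atom carries a formal charge on either side of the drawn reaction. Electronic energies in the gas phase, barriers from the reactant at its lowest located minimum; both levels on geometries from B3LYP-D3(BJ)/def2-SVP. Between B3LYP-D3(BJ)/def2-SVP and B3LYP-D3(BJ)/def2-TZVP this step's barrier moves by -3.6 kcal/mol: from 35.5 kcal/mol to 31.9 kcal/mol. The class's own record, 81 steps computed alike: a median move of -3.6 kcal/mol, eight of ten from -4.1 kcal/mol to -3.2 kcal/mol: this step lies inside that span. What to allow for on a next step of this class computed alike: 0.5 kcal/mol around the barrier at B3LYP-D3(BJ)/def2-SVP with the class's median added, as in eight of ten or more of these steps. For this step the sum is 31.9 kcal/mol and the barrier at B3LYP-D3(BJ)/def2-TZVP 31.9 kcal/mol: 0.0 kcal/mol apart, within the allowance; with nothing added the two barriers lie 3.6 kcal/mol apart; this step is itself among the 81 steps counted.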